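On the drawing `[CH:8]#[N+:1][CH2-:2].C[C:4]#[C:6]c1ccc(F)cc1>>C[C:4]1=[C:6](c2ccc(F)cc2)[CH2:2][N:1]=[CH:8]1`, two bonds have to be made, C8-C4 and C2-C6, and no bond has to be broken.

The step drawn here, read from left to right, is a 1,3-dipolar cycloaddition of a nitrile ylide to an alkyne.

The nitrile ylide, `[CH:8]#[N+:1][CH2-:2]`, is a chain of three heavy atoms, with a formal plus charge on N1 and a formal minus charge on C2. At one end of that chain, C8 carries a single hydrogen; at the other, C2 is a methylene end with two hydrogens. The alkyne, `C[C:4]#[C:6]c1ccc(F)cc1`, is an internal one, with a methyl group on C4 and a para-fluorophenyl group on C6. The pairing as drawn puts the nitrile carbon on the methyl-bearing alkyne carbon and the methylene carbon on the aryl-bearing one. C4-C6 drops from a triple bond to a double bond. The product, `CC1=C(c2ccc(F)cc2)CN=C1`, is one neutral molecule, a five-membered ring holding a single nitrogen. The carbon-nitrogen triple bond of the ylide appears in that ring as a carbon-nitrogen double bond. The formal charges of the ylide have no counterpart on the product side, and the former methylene end is now the one ring carbon that carries no double bond.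

A single level serves throughout, B3LYP-D3(BJ)/def2-SVP in the gas phase, for geometries and harmonic frequencies too; the class is one in which two molecules become one; for both reaction energies the reactant side's energy is taken off the product side's: a difference between the separate, relaxed molecules of the two sides; each species counts as an ideal gas at 1 atm, 298.15 K.

In electronic energy the reaction energy is -89.5 kcal/mol, in free energy -69.2 kcal/mol: this step's correction comes to +20.3 kcal/mol.

Two molecules end as one, so free motion has turned into vibration: the entropy term alone comes to +15.9 kcal/mol; the remaining +4.4 kcal/mol of the correction comes from zero-point energy and thermal enthalpy.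

Leaving the class aside and counting all 22,021 computed steps in which two molecules become one, none larger than 28 non-hydrogen atoms, around a median of +18.1 kcal/mol, four in five of the corrections lie from +16.1 kcal/mol to +19.7 kcal/mol; a step of an unknown class can go by this: add 18.1 kcal/mol to its electronic reaction energy, give or take 2.0 kcal/mol. That count is mostly of cycloadditions, though, and a whole class of any kind can lie outside its margin, often at about 15 kcal/mol.

In this class by itself 296 steps are counted: a median correction of +19.5 kcal/mol, with four in five from +18.7 kcal/mol to +20.5 kcal/mol; the step told here stands inside that range.

The finer rule puts the reaction energy in free energy of a further step of the class at its electronic reaction energy plus 19.5 kcal/mol, margin 1.0 kcal/mol (how far that range reaches from its median); the two margins come from how far the corrections scatter; the error of the level itself is in neither.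

This step by the coarser rule: -71.4 kcal/mol, against -69.2 kcal/mol from the calculation, a gap of 2.2 kcal/mol, outside that rule's margin of 2.0 kcal/mol.

By the class's rule the estimate is -89.5 kcal/mol plus 19.5 kcal/mol, or -70.0 kcal/mol: a gap of 0.8 kcal/mol to the computed -69.2 kcal/mol, inside that rule's margin of 1.0 kcal/mol; on this step the class's rule is the closer of the two.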